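`C=C/[CH:1]=[N+:7](/C)[CH2-:5].C1CC1[C:3]#[CH:4]`

One swap and nothing else: the group on C3 of the alkyne partner is cyclopropyl in one member and methoxy in the other. Writing the cyclopropyl case out in full: `C=C/[CH:1]=[N+:7](/C)[CH2-:5].C1CC1[C:3]#[CH:4]>>C=C[C@H:1]1[N:7](C)[CH2:5][C:3](C2CC2)=[CH:4]1`. For the methoxy case the alkyne is `CO[C:3]#[CH:4]`, and the partner `C=C/[CH:1]=[N+:7](/C)[CH2-:5]` is common to both. Reading the drawing: C1-C4 and C5-C3 are the two new bonds, C1-N7 drops to a single bond, C3-C4 drops from a triple to a double bond, and the product holds a five-membered ring containing N7. Note where the group sits: directly on C3, an atom that gains a bond in this step. C4, the other alkyne carbon, carries a hydrogen and gains the other new bond, to C1.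

Open questions for myself. How high is the barrier with each group? Does the swap show up in the bond at C3, or in the bond at C4, one atom away from the group? What happens to the charges on those two alkyne carbons?

Conventions before any energy: the level is ωB97M-V/def2-TZVP//B3LYP-D3(BJ)/def2-SVP in the gas phase, the energies are given in electronic energy and a barrier is counted from the separated molecules, unless something else is named. With those in place, the calculation has it that from the methoxy member to the cyclopropyl member the barrier in electronic energy above the separated molecules at ωB97M-V/def2-TZVP//B3LYP-D3(BJ)/def2-SVP in the gas phase goes up by 2.0 kcal/mol, from 0.7 kcal/mol to 2.7 kcal/mol.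

Now the two saddle points side by side, with one further convention: by bond order is meant the Wiberg bond order in the IAO basis, by charge the IAO charge, at B3LYP-D3(BJ)/def2-SVP. As for where they sit on the path, the transition state is early in both members. Start at the changed atom, with C5-C3, and check C1 and C5 as well. The two members are about the same in the share of its change in bond order that C5-C3 has made, the charge on C1 and the charge on C5, all at the transition state. Then on to C1-C4: how far has it come in each member? The share of its change in bond order that C1-C4 has made at the transition state of the cyclopropyl member, 20%, is larger than that at the transition state of the methoxy member, 12%. Inside the cyclopropyl member, comparing its two new bonds, at the transition state of the cyclopropyl member, C5-C3 and C1-C4 are about equally far along.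

Where does the step end? In the calculation, the reaction energy in electronic energy between the separate, relaxed molecules of the two sides at ωB97M-V/def2-TZVP//B3LYP-D3(BJ)/def2-SVP in the gas phase for the methoxy member, -93.3 kcal/mol, is lower than that for the cyclopropyl member, -81.6 kcal/mol.

Back to the transition states and the two alkyne carbons. C3 carries the group: the charge on C3 at the transition state of the methoxy member, 0.12 e, is more positive than that at the transition state of the cyclopropyl member, -0.07 e. At C4, the atom with the hydrogen, the charge on C4 at the transition state of the cyclopropyl member, -0.27 e, is more positive than that at the transition state of the methoxy member, -0.37 e. Does the barrier go along with the charge on C4 here? In this pair the lower barrier in electronic energy above the separated molecules at ωB97M-V/def2-TZVP//B3LYP-D3(BJ)/def2-SVP in the gas phase goes with the more negative charge on C4 at the transition state.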